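Methylketene, a cumulated carbon-carbon and carbon-oxygen double bond with one methyl group, meets a methyl-substituted cyclopropene, a three-membered ring with one double bond: `C[CH:6]=[C:9]=O.C[C:1]1=[CH:2]C1>>C[C@H:6]1[C:9](=O)[C@H:2]2C[C@@:1]12C`. The product as drawn is a cyclobutanone fused to a cyclopropane. Two bonds form, C6-C1 and C9-C2, and a four-membered ring closes. In the calculation, at the reactant end of the path the two partners lie side by side in one complex.

Reactant end of the path, transition state, product end: in that order, the labelled atoms' IAO charges, at B3LYP-D3(BJ)/def2-SVP, in e: C6 -0.35, -0.28, -0.15; C9 0.42, 0.30, 0.38; C2 -0.18, -0.14, -0.20; C1 0.03, 0.13, 0.04. C9 is the central carbon of the ketene, held between the carbonyl oxygen and the methyl-bearing carbon C6; the largest shift toward negative charge among the labelled atoms on the way to the transition state is C9's: 0.12 e.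

Bond by bond, the Wiberg order (IAO basis, at B3LYP-D3(BJ)/def2-SVP) at the reactant end of the path, the transition state, the product end: C6-C1 0.00, 0.13, 0.96; C9-C2 0.01, 0.51, 1.00; C6-C9 1.72, 1.52, 0.92; C2-C1 1.89, 1.37, 0.88. C2 is the ring carbon of the cyclopropene double bond that carries a hydrogen, while C1 carries the methyl group. In the optimised saddle point, among the bonds that form or break the one furthest along at the transition state is C9-C2, which forms, at 51% of its change in bond order; the one least far along is C6-C1, which forms, at 13%. Over the bonds that form or break (C6-C1 and C9-C2), and not over those that only change their order, the synchronicity at the transition state comes to 0.42; at 1 all of them would have gone through the same share of their change in bond order. C9-C2 makes up 96% of the stretching of the two forming bonds in the transition state's imaginary mode (311i cm-1): the largest share. Reactant end of the path, transition state, product end: in that order, the sum of the Wiberg orders of the changing bonds that end at one atom: C9 (C9-C2 and C6-C9): 1.73, 2.03, 1.92, the transition state's the highest of the three.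

For the ketene and the cyclopropene to reach this saddle point, the computed climb comes out as a barrier of 16.0 kcal/mol in electronic energy above the separated molecules at ωB97M-V/def2-TZVP//B3LYP-D3(BJ)/def2-SVP in the gas phase.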